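The forecaster had the two drawn molecules, the list of bonds that change, and the shape of the saddle point to be found: a ring of six reacting atoms, endo, s-cis. It had no energy, no length and no bond order from any calculation. To fix the names, partner A is `[CH2:3]=[CH:7][C:1](=[CH2:4])C(F)(F)F`, which bears C1, C3, C4 and C7, and partner B is `CC(=O)/[CH:6]=[CH:9]/Cl`, which bears C6 and C9. The whole change, with labels, is `FC(F)(F)[C:1]([CH:7]=[CH2:3])=[CH2:4].CC(=O)/[CH:6]=[CH:9]/Cl>>CC(=O)[C@H:6]1[CH2:4][C:1](C(F)(F)F)=[CH:7][CH2:3][C@@H:9]1Cl`. Read off the drawing, C3-C9 forms and C4-C6 forms, and a six-membered carbon ring results. C1 carries the trifluoromethyl group, C6 carries the acetyl group and C9 carries the chlorine.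

On the height of the climb, the forecaster reasoned that the trifluoromethyl group pulls electron density out of its partner. It reasoned that the acetyl group and the chlorine leave the other partner short of electrons as well. With both sides depleted, the electronic match should be weak, and the barrier was expected to lie above that of a well-matched pair.

On the two new bonds, the forecaster argued that the bond to the acetyl-bearing carbon should trail. It thought that the diene end next to the trifluoromethyl-bearing carbon would be depleted, which should add to that delay. The other bond, to the chlorine-bearing carbon, was expected to be the tighter one at the saddle point, and the chlorine was thought to keep it from getting very short. An uneven pair of distances was therefore expected.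

On the place of the saddle point along the way, the forecaster judged that both ring bonds would be partly made and that the diene would be only partly reshaped toward the product. It concluded that the transition state would be central.

Now to the optimised saddle point, geometry to begin with. On the chlorine side, the structure shows C3-C9 at 2.17 Å at the transition state. For this distance, the forecast of 2.12 Å for C3-C9 was 0.05 Å too short, which counts as a hit. On the acetyl side it has C4-C6 at 2.38 Å. The forecast of 2.42 Å for C4-C6 was 0.04 Å too long, which counts as a hit. Both contacts end as ordinary single bonds, with C3-C9 at 1.53 Å at the product end of the path and C4-C6 at 1.53 Å.

Next the energies, and a word on how they are counted: unless something else is named, an energy here is an electronic energy at ωB97M-V/def2-TZVP on geometries from B3LYP-D3(BJ)/def2-SVP in the gas phase, and a barrier is counted from the separated molecules. At the level used for the geometry, the energy can be split between the two molecules: the 18.5 kcal/mol of electronic energy to distort partner A, the 11.2 kcal/mol of electronic energy to distort partner B and the electronic interaction energy of -21.2 kcal/mol between them add up to the barrier of 8.5 kcal/mol in electronic energy above the separated molecules at B3LYP-D3(BJ)/def2-SVP in the gas phase. The orbital energies of the two molecules leave a gap of 5.3 eV from the HOMO of partner A to the LUMO of partner B at B3LYP-D3(BJ)/def2-SVP and a gap of 5.5 eV from the HOMO of partner B to the LUMO of partner A at B3LYP-D3(BJ)/def2-SVP. The ring closure comes with a reaction energy in electronic energy between the separate, relaxed molecules of the two sides at ωB97M-V/def2-TZVP//B3LYP-D3(BJ)/def2-SVP in the gas phase that comes to -51.7 kcal/mol. The single-point energies on that geometry yield a barrier in electronic energy above the separated molecules at ωB97M-V/def2-TZVP//B3LYP-D3(BJ)/def2-SVP in the gas phase that comes to 15.6 kcal/mol. As to the climb, the blind forecast of 22.0 kcal/mol for the barrier in electronic energy above the separated molecules at ωB97M-V/def2-TZVP//B3LYP-D3(BJ)/def2-SVP in the gas phase was 6.4 kcal/mol too high.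

What remains is how much of the bonding change is done at the top. A note on the bookkeeping: the charges are IAO charges and the bond orders are of Wiberg's kind, in the IAO basis, at B3LYP-D3(BJ)/def2-SVP. Charge moves between the molecules: partner A has given up 0.08 e of charge at the transition state. For the chlorine-side bond, C3-C9 has covered 39% of the way to its product bond order at the transition state. For the acetyl-side bond, C4-C6 has covered 28% of the way to its product bond order. On average the two forming bonds stand at 33% of their change in bond order. Within the old pi framework the calculation finds a bond order of 1.32 for C7-C1 and a bond order of 1.44 for C9-C6. Concerning the position of the saddle point on the path, the blind forecast that the transition state would be central does not hold: the transition state is early.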